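Student: For `O=[C:6]=[C:4](Cl)Cl.CC(=O)N(C)C[C:3]#[CH:2]>>CC(=O)N(C)C[C:3]1=[CH:2][C:4](Cl)(Cl)[C:6]1=O`, how do the two new bonds of the ring come into being, and how high is the climb?

Tutor: Begin with the frontier orbitals, and for those the two molecules need names: partner A is `O=[C:6]=[C:4](Cl)Cl`, which bears C4 and C6, and partner B is `[CH:2]#[C:3]CN(C)C(C)=O`, which bears C2 and C3. Partner A brings the HOMO of partner A at -6.5 eV at B3LYP-D3(BJ)/def2-SVP and the LUMO of partner A at -2.6 eV at B3LYP-D3(BJ)/def2-SVP. Partner B brings the HOMO of partner B at -6.8 eV at B3LYP-D3(BJ)/def2-SVP and the LUMO of partner B at 0.5 eV at B3LYP-D3(BJ)/def2-SVP. Which partner gives electrons to the other? Setting the two pairings side by side, the gap from the HOMO of partner A to the LUMO of partner B at B3LYP-D3(BJ)/def2-SVP, 7.0 eV, is larger than the gap from the HOMO of partner B to the LUMO of partner A at B3LYP-D3(BJ)/def2-SVP, 4.2 eV.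

As drawn, from left to right, this step is a [2+2] cycloaddition of a ketene with an alkyne to a cyclobutenone.

Now read the drawing. C4 carries two chlorine atoms and is double-bonded to C6, the carbonyl carbon. C2 is the terminal alkyne carbon with its hydrogen, and C3 carries the methylene group that leads to the amide nitrogen. Two bonds form, C4-C2 and C6-C3. C4-C6 drops to a single bond, and C3-C2 drops from a triple to a double bond. The product is a four-membered ring. What stays open? Do the two new bonds grow at one pace, and how far has each come at the saddle point?

For what comes next, the charges are IAO charges and the bond orders are of Wiberg's kind, in the IAO basis, at B3LYP-D3(BJ)/def2-SVP. The optimised transition state has 2.71 Å for C4-C2 and 1.62 Å for C6-C3 at the transition state. Here at the transition state, C4-C2 is less advanced than C6-C3. The forming bonds show C4-C2 with a bond order of 0.21 at the transition state and C6-C3 with a bond order of 0.68. The bonds inherited from the partners show C4-C6 with a bond order of 1.33 and C3-C2 with a bond order of 2.18. In terms of progress, C4-C2 has made 21% of its change in bond order, and C6-C3 has made 67% of its change in bond order. Where on the path does this point lie? In the calculation, the saddle point is central.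

And the electrons? At this same point, partner B has given up 0.28 e of charge at the transition state, and partner A has taken up 0.28 e of charge at the transition state.

Now the energies: the level is ωB97M-V/def2-TZVP//B3LYP-D3(BJ)/def2-SVP in the gas phase, the energies are given in electronic energy with zero-point energy and a barrier is counted from the separated molecules, unless something else is named. What does it cost to bend each partner into shape? Here, the electronic distortion energy of partner B at B3LYP-D3(BJ)/def2-SVP in the gas phase, 12.2 kcal/mol, is smaller than that of partner A, 35.5 kcal/mol. How does the attraction between them enter? The balance is this: the 35.5 kcal/mol of electronic energy to distort partner A, the 12.2 kcal/mol of electronic energy to distort partner B and the electronic interaction energy of -39.5 kcal/mol between them add up to the barrier of 8.2 kcal/mol in electronic energy above the separated molecules at B3LYP-D3(BJ)/def2-SVP in the gas phase.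

How high is the step, then? The climb comes out as an 18.1 kcal/mol barrier at ωB97M-V/def2-TZVP//B3LYP-D3(BJ)/def2-SVP in the gas phase, in electronic energy with zero-point energy, above the separated molecules. The step ends with a -53.5 kcal/mol reaction energy at ωB97M-V/def2-TZVP//B3LYP-D3(BJ)/def2-SVP in the gas phase, in electronic energy with zero-point energy, between the separate, relaxed molecules of the two sides.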